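The ring in which the bonds change has five atoms, and they can be picked out of the step as drawn, `C1CC1[N+:5](=[CH2:3])[O-:7].FC(F)[C:2]1=[CH:9]CCC1>>FC(F)[C@@:2]12CCC[C@@H:9]1[O:7][N:5](C1CC1)[CH2:3]2`. C3, N5 and O7 belong to `C=[N+]([O-])C1CC1`; C2 and C9 belong to `FC(F)C1=CCCC1`. The step drawn here, read from left to right, is a 1,3-dipolar cycloaddition of a nitrone to an alkene. The ring that holds the reacting double bond sits under the dipole's middle atom, and the group on that ring's reacting carbon points away from that atom.

On the left, N5 carries a formal positive charge and the cyclopropyl group, O7 carries a formal negative charge, and C3 is a methylene end. C2 and C9 are the two carbons of the double bond in a carbocycle of five atoms, and C2 bears the difluoromethyl group. On the right, C3-C2 is a new bond and O7-C9 is a new bond. C3-N5 drops to a single bond, and C2-C9 drops to a single bond. The product is bicyclic, and C2-C9 is the bond that its two rings share.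

Which number is meant when the barrier of this saddle point is quoted? How high is it, and how far does it move from one level of theory to the next? Where does the step lead?

An answer begins with a convention. Unless something else is named, an energy here is an electronic energy at ωB97M-V/def2-TZVP on geometries from B3LYP-D3(BJ)/def2-SVP in the gas phase and a barrier is counted from the separated molecules. In the calculation, the saddle point carries a barrier of 14.2 kcal/mol above the separated molecules, in electronic energy at ωB97M-V/def2-TZVP//B3LYP-D3(BJ)/def2-SVP in the gas phase.

That figure belongs to one level of theory, and the same structures can be taken through others with the geometries left untouched. On the geometries optimised at B3LYP-D3(BJ)/def2-SVP, the saddle point's and those of the minima on both sides, the barrier in electronic energy above the separated molecules in the gas phase comes to 8.2 kcal/mol at B3LYP-D3(BJ)/def2-SVP, 8.0 kcal/mol at B3LYP-D3(BJ)/6-31G(d), 12.5 kcal/mol at PBE0-D3(BJ)/def2-TZVP and 14.2 kcal/mol at ωB97M-V/def2-TZVP.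

Each value can then be held against the level on which the geometries were optimised. Set against B3LYP-D3(BJ)/def2-SVP, B3LYP-D3(BJ)/6-31G(d)//B3LYP-D3(BJ)/def2-SVP moves the barrier, counted from the separated molecules, by 0.2 kcal/mol: the two values count as about the same; both barriers are in electronic energy in the gas phase. The second comparison concerns a different level. Set against B3LYP-D3(BJ)/def2-SVP, PBE0-D3(BJ)/def2-TZVP//B3LYP-D3(BJ)/def2-SVP raises the barrier, counted from the separated molecules, by 4.3 kcal/mol; both barriers are in electronic energy in the gas phase.

What remains is where the step leads. The step has a -23.6 kcal/mol reaction energy between the minima at the two ends of the path, in electronic energy at B3LYP-D3(BJ)/def2-SVP in the gas phase. The same path has a -29.3 kcal/mol reaction energy between the minima at the two ends of the path, in electronic energy at ωB97M-V/def2-TZVP//B3LYP-D3(BJ)/def2-SVP in the gas phase.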